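Which end of the partner takes the methoxy-bearing carbon of the triple bond, its nitrogen or its carbon?

I start with the two molecules. One is `C[N+:7](=[CH2:9])[N-:2]C(=O)C(F)(F)F`. I read it atom by atom. C9 is a methylene carbon double-bonded to N7. N7 carries a methyl group and the formal positive charge. N2, bonded to N7, carries the formal negative charge and the trifluoroacetyl group. The other molecule is `CO[C:8]#[C:5]C`. Its triple bond joins C8, which carries the methoxy group, to C5, which carries a methyl group.

The chain C9, N7, N2 has two ends, C9 and N2. Each end takes one carbon of the triple bond, and a ring of five atoms closes. That gives a fork with two branches.

I write down the first branch, the methoxy-bearing carbon at nitrogen path: `C[N+:7](=[CH2:9])[N-:2]C(=O)C(F)(F)F.CO[C:8]#[C:5]C>>CO[C:8]1=[C:5](C)[CH2:9][N:7](C)[N:2]1C(=O)C(F)(F)F`. C9-C5 forms and N2-C8 forms. C8, with its methoxy group, lands on N2. The second branch is the methoxy-bearing carbon at carbon path: `C[N+:7](=[CH2:9])[N-:2]C(=O)C(F)(F)F.CO[C:8]#[C:5]C>>CO[C:8]1=[C:5](C)[N:2](C(=O)C(F)(F)F)[N:7](C)[CH2:9]1`. Here C9-C8 forms and N2-C5 forms. C8 lands on C9 this time. On both branches C9-N7 drops to a single bond, and the triple bond is left as a ring double bond.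

Three things are open. Which branch has the smaller barrier? On each branch, which new bond has moved further at the transition state? Do the two transition states differ in how far the bond making has gone?

I walk each branch to its saddle point, and I need a measure for that walk. Bond orders are Wiberg bond orders in the IAO basis, at B3LYP-D3(BJ)/def2-SVP. I take the nitrogen branch now. C9-C5 has made 41% of its change in bond order at the transition state of the methoxy-bearing carbon at nitrogen path, while N2-C8 has made 10% of its change in bond order. Now the same walk along the carbon branch. C9-C8 has made 38% of its change in bond order at the transition state of the methoxy-bearing carbon at carbon path, while N2-C5 has made 14% of its change in bond order.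

Next come the energies. Unless something else is named, an energy here is an electronic energy at ωB97M-V/def2-TZVP on geometries from B3LYP-D3(BJ)/def2-SVP in the gas phase and a barrier is counted from the separated molecules. Each branch has its barrier, and I put the two side by side. From the methoxy-bearing carbon at carbon path to the methoxy-bearing carbon at nitrogen path the barrier in electronic energy above the separated molecules at ωB97M-V/def2-TZVP//B3LYP-D3(BJ)/def2-SVP in the gas phase goes down by 3.2 kcal/mol, from 10.9 kcal/mol to 7.7 kcal/mol. My opening question now has its answer in energy: the methoxy-bearing carbon at nitrogen path is favoured over the methoxy-bearing carbon at carbon path, of the paths computed.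

I move on to what sets the two transition states apart, one question at a time. Where do they stand along their paths? The transition state is early in both paths. Which new bond has moved further on each branch? At the transition state of the methoxy-bearing carbon at nitrogen path, C9-C5 is further along than N2-C8, and C9-C8 is further along than N2-C5 at the transition state of the methoxy-bearing carbon at carbon path. How far has the bond making gone overall? The mean share of their change in bond order that the two forming bonds have made at the transition state of the methoxy-bearing carbon at carbon path, 26%, and that at the transition state of the methoxy-bearing carbon at nitrogen path, 26%, are about the same. How evenly do the two new bonds share the work? The synchronicity at the transition state of the methoxy-bearing carbon at nitrogen path, 0.38, is smaller than that at the transition state of the methoxy-bearing carbon at carbon path, 0.54.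

I also look at the two ring products. The reaction energy in electronic energy between the separate, relaxed molecules of the two sides at ωB97M-V/def2-TZVP//B3LYP-D3(BJ)/def2-SVP in the gas phase on the methoxy-bearing carbon at nitrogen path, -66.0 kcal/mol, is lower than that on the methoxy-bearing carbon at carbon path, -64.5 kcal/mol.

One question is left: how far does the gap hang on the level? The barrier in electronic energy above the separated molecules at B3LYP-D3(BJ)/def2-SVP in the gas phase on the methoxy-bearing carbon at carbon path, 5.2 kcal/mol, is higher than that on the methoxy-bearing carbon at nitrogen path, 1.9 kcal/mol.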